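Read from the structures, the step is `[BH3-:1][NH3+:3].FC(F)[C:7](C1CCC1)=[O:6]>>[BH2:1][NH2:3].FC(F)[C@@H:7](C1CCC1)[OH:6]`.

What sits at the reacting atoms on the left? In `[BH3-:1][NH3+:3]`, boron B1 and nitrogen N3 share a bond and carry formal charges, negative on B1 and positive on N3. Each of them bears three hydrogens, among them H1 on B1 and H3 on N3. In the ketone `FC(F)[C:7](C1CCC1)=[O:6]`, the carbonyl carbon C7 is double-bonded to O6 and carries a difluoromethyl group and a cyclobutyl ring.

As drawn, from left to right, this step is a transfer of two hydrogens from an amine borane to a carbonyl group.

Which molecules stand on the right? One is `[BH2:1][NH2:3]`, in which B1 and N3 each bear two hydrogens and are drawn without formal charges. The other is the alcohol `FC(F)[C@@H:7](C1CCC1)[OH:6]`, in which C7 is a stereocentre, drawn with one defined configuration.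

Which bonds are new, and which are gone? Two bonds form: H1-C7, which places the hydrogen from boron on the carbonyl carbon, and H3-O6, which places the hydrogen from nitrogen on the oxygen. Two bonds break, B1-H1 and H3-N3. C7-O6 drops to a single bond.

Geometries, harmonic frequencies and energies are all computed at B3LYP-D3(BJ)/def2-SVP in the gas phase; the class is one in which two molecules become two others; for both reaction energies the reactant side's energy is taken off the product side's: a difference between the separate, relaxed molecules of the two sides.

A correction of +1.4 kcal/mol leads from this step's reaction energy of -25.1 kcal/mol in electronic energy to -23.7 kcal/mol with zero-point energy.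

The correction is a change in zero-point energy, the energy that every vibration keeps even at absolute zero: the product side's less the reactant side's.

Over 2,071 computed steps of every class in which two molecules become two others (up to 23 non-hydrogen atoms), the median correction is +1.2 kcal/mol, four in five from -0.2 kcal/mol to +1.8 kcal/mol; a step of an unknown class can go by this: add 1.2 kcal/mol to its electronic reaction energy, give or take 1.4 kcal/mol. A step run backwards has the opposite correction, though, so that estimate holds only for steps like those counted.

In this one class 296 steps are counted: median correction +1.7 kcal/mol, four fifths of them between +1.1 kcal/mol and +2.2 kcal/mol; this step's own correction lies inside that range.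

To estimate the reaction energy with zero-point energy of a further step of this class, add 1.7 kcal/mol to its electronic reaction energy and allow 0.6 kcal/mol (how far that range reaches from its median); such a margin covers the correction alone and says nothing of how accurate either reaction energy is.

On this step the coarser rule gives -23.9 kcal/mol against -23.7 kcal/mol computed: 0.2 kcal/mol apart, inside the coarser rule's margin of 1.4 kcal/mol.

By the class's median, -25.1 kcal/mol plus 1.7 kcal/mol, the estimate for this step is -23.4 kcal/mol: a gap of 0.3 kcal/mol to the computed -23.7 kcal/mol, inside the class's margin of 0.6 kcal/mol; on this step the rule by the count of molecules is the closer of the two.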